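Notes for later: one dipole, one alkyne, two ways to join them. Start with what the drawing gives. In `FC(F)(F)c1cccc([C:1]#[N+:4][O-:8])c1` the carbon C1 carries an aryl ring, and that ring has a trifluoromethyl group in the meta position. C1 is triple-bonded to N4, and N4 carries O8, with a formal plus on nitrogen and a formal minus on oxygen. The two ends of the dipole are C1 and O8, with N4 between them. In `FC(F)(F)[C:9]#[CH:3]` the alkyne carbon C9 carries a trifluoromethyl group, and C3 at the other end of the triple bond carries a hydrogen.

Each end of the dipole can reach either alkyne carbon, so the fork has the same kinds of bond on both branches: one carbon-carbon bond and one carbon-oxygen bond. On the substituted carbon at carbon path, `FC(F)(F)c1cccc([C:1]#[N+:4][O-:8])c1.FC(F)(F)[C:9]#[CH:3]>>FC(F)(F)c1cccc(-[c:1]2[n:4][o:8][cH:3][c:9]2C(F)(F)F)c1`, C1-C9 and O8-C3 form, and the product `FC(F)(F)c1cccc(-c2nocc2C(F)(F)F)c1` has the trifluoromethyl group on the ring carbon next to the aryl-bearing one. On the substituted carbon at oxygen path, `FC(F)(F)c1cccc([C:1]#[N+:4][O-:8])c1.FC(F)(F)[C:9]#[CH:3]>>FC(F)(F)c1cccc(-[c:1]2[n:4][o:8][c:9](C(F)(F)F)[cH:3]2)c1`, C1-C3 and O8-C9 form, and the product `FC(F)(F)c1cccc(-c2cc(C(F)(F)F)on2)c1` has the trifluoromethyl group on the ring carbon next to oxygen. Both products are rings of five atoms.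

From the structures alone, the forecaster reasoned that two things would steer the choice. The forecaster argued that joining C1 to C9 would press the aryl ring against the trifluoromethyl group. It reasoned that joining C1 to C3 would keep those two groups apart and put the small oxygen end on C9. The forecaster thought that the trifluoromethyl group would make the alkyne electron poor. It mistakenly took the filled orbital of the dipole to be largest on C1, when in a nitrile oxide that orbital is largest on the oxygen, and it reasoned that the empty orbital of the alkyne would be largest on C3. On that mistaken view of the dipole, those two orbitals should then pair C1 with C3. The forecaster expected that the substituted carbon at oxygen path would have the lower barrier, and that the gap would be clear.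

Energies are given in electronic energy at ωB97M-V/def2-TZVP//B3LYP-D3(BJ)/def2-SVP in the gas phase and a barrier is counted from the separated molecules, unless something else is named. As to the two barriers, the blind forecast that the substituted carbon at oxygen path would have the lower barrier does not hold: the barrier in electronic energy above the separated molecules at ωB97M-V/def2-TZVP//B3LYP-D3(BJ)/def2-SVP in the gas phase on the substituted carbon at carbon path, 11.1 kcal/mol, is lower than that on the substituted carbon at oxygen path, 12.8 kcal/mol. The blind forecast of 2.5 kcal/mol for the gap by which the substituted carbon at oxygen path would lie below the other, both barriers taken in electronic energy above the separated molecules at ωB97M-V/def2-TZVP//B3LYP-D3(BJ)/def2-SVP in the gas phase, came out 4.2 kcal/mol too large. The substituted carbon at carbon path is favoured over the substituted carbon at oxygen path, of the paths computed. For the gap itself, the barrier in electronic energy above the separated molecules at ωB97M-V/def2-TZVP//B3LYP-D3(BJ)/def2-SVP in the gas phase of the substituted carbon at carbon path lies 1.7 kcal/mol below that of the substituted carbon at oxygen path. Turning to the two products, the reaction energy in electronic energy between the separate, relaxed molecules of the two sides at ωB97M-V/def2-TZVP//B3LYP-D3(BJ)/def2-SVP in the gas phase on the substituted carbon at oxygen path, -87.3 kcal/mol, is higher than that on the substituted carbon at carbon path, -89.3 kcal/mol.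

Now the transition states, each with the reacting atoms in a ring of five atoms. By bond order is meant the Wiberg bond order in the IAO basis, by charge the IAO charge, at B3LYP-D3(BJ)/def2-SVP. On position along the path, the transition state is early in both paths. The two paths are about the same in the mean share of their change in bond order that the two forming bonds have made, the charge on C1 and the charge on O8, all at the transition state.

Next question: how evenly do the two forming bonds move on each path? C1-C9 and O8-C3 are about equally far along at the transition state of the substituted carbon at carbon path. The synchronicity at the transition state of the substituted carbon at oxygen path, 0.88, is smaller than that at the transition state of the substituted carbon at carbon path, 0.99.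

The charges on the alkyne carbons give a second contrast. On the substituted carbon at carbon path the transition state shows a charge of -0.15 e on C9 at the transition state of the substituted carbon at carbon path and a charge of -0.11 e on C3. On the substituted carbon at oxygen path the transition state shows a charge of -0.19 e on C3 at the transition state of the substituted carbon at oxygen path and a charge of -0.06 e on C9.

Last, the barrier in electronic energy above the separated molecules at B3LYP-D3(BJ)/def2-SVP in the gas phase on the substituted carbon at carbon path, 7.0 kcal/mol, is lower than that on the substituted carbon at oxygen path, 9.1 kcal/mol.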